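`C[C:6](=[O:7])[SiH2:2]c1ccc([N+](=O)[O-])cc1`

Which bonds have to be made and broken among Si2, C6 and O7 in `C[C:6](=[O:7])[SiH2:2]c1ccc([N+](=O)[O-])cc1>>C[C:6][O:7][SiH2:2]c1ccc([N+](=O)[O-])cc1`?

The step drawn here, read from left to right, is a 1,2-shift of silicon from carbon to oxygen in an acylsilane.

Si2-O7 forms and Si2-C6 breaks. C6-O7 drops to a single bond. Three atoms carry all of this change, and every other bond in the drawing stands unchanged on both sides.

What does the molecule on the left bear at these three atoms? C6 is a carbonyl carbon with three neighbours: the carbon of a methyl group, O7 through a double bond, and Si2 through a single bond. O7 has C6 as its one neighbour. Si2 has four neighbours: C6, two hydrogens, and one carbon of a benzene ring.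

What else does that ring carry? A nitro group stands para to silicon, with a formal positive charge on its nitrogen and a formal negative charge on one of its oxygens. These charges cancel, and the molecule as drawn is neutral. The nitro group and the ring are drawn alike on both sides of the arrow.

What is new in the molecule on the right? O7 now bridges C6 and Si2, and Si2 keeps its two hydrogens and its ring. C6 now bears two neighbours, the methyl carbon and O7, and is drawn as a carbene carbon. No atom enters or leaves, and the two structures are isomers.

Counted from the reactant at its lowest located minimum: electronic energies, gas phase, geometries from B3LYP-D3(BJ)/def2-SVP throughout. Between M06-2X/def2-TZVP and ωB97M-V/def2-TZVP this step's barrier moves by -0.2 kcal/mol: from 27.1 kcal/mol to 26.9 kcal/mol. In its class, 43 steps computed alike, the same change comes to -0.2 kcal/mol in the median and to between -0.5 kcal/mol and 0.0 kcal/mol in eight of ten: this step lies inside that span. The class's median move, -0.2 kcal/mol, is small: what counts on a next step of this class computed alike is the allowance: the barrier at M06-2X/def2-TZVP with the median added came within 0.3 kcal/mol of the barrier at ωB97M-V/def2-TZVP in eight of ten or more of these steps. On this step itself 27.1 kcal/mol with the median added gives 26.9 kcal/mol, 0.0 kcal/mol from the 26.9 kcal/mol at ωB97M-V/def2-TZVP: within that allowance; without the median added the miss is 0.2 kcal/mol; this step is itself among the 43 steps counted.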